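Which bonds form in the step `C[C:6]#[N+:7][CH2-:9].C[C:4]#[C:1]c1ccccc1F>>C[C:6]1=[N:7][CH2:9][C:1](c2ccccc2F)=[C:4]1C`, how high is its barrier and what does its transition state look like?

The forecaster could see the structures, the bonds that change, the level, the medium and what was asked, and it could see no number of the calculation. The step drawn here, read from left to right, is a 1,3-dipolar cycloaddition of a nitrile ylide to an alkyne. Partner A is `[CH2-:9][N+:7]#[C:6]C`, which bears C6, N7 and C9, and partner B is `C[C:4]#[C:1]c1ccccc1F`, which bears C1 and C4.

In the drawing of partner A, C6 carries a methyl group, C9 is the methylene end with the formal negative charge, and N7 stands between them with the formal positive charge. In partner B, C4 carries a methyl group and C1 carries the fluorophenyl group. The new bonds are C6-C4 and C9-C1. The product is a five-membered ring that holds one carbon-nitrogen double bond, one carbon-carbon double bond and a methylene group.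

The forecaster reasoned that partner A would be high-lying and electron-rich. It reasoned that the fluorophenyl group would make partner B a better acceptor. The electronic barrier should then be low. The forecaster expected the cost of bringing two molecules together to dominate the free-energy barrier. The forecaster pictured C6 as the most electrophilic site of a bent dipole, probably mistakenly, since in a bent nitrile ylide that carbon is usually the nucleophilic end. On that premise, it pictured C9 as a soft nucleophilic end. It mistakenly reasoned that conjugation into the fluorophenyl ring should assist the bonding of C9 to C1, whereas such conjugation favours attack at the far carbon, C4. The forecaster expected C6-C4 to be the shorter forming bond at the transition state. The forecaster reasoned that a strongly exergonic step between two highly reactive partners should pass through an early transition state. Both forming bonds should still be long there.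

In the calculation, the path runs in one stage. For the energies that come next, unless something else is named, an energy here is a free energy (harmonic, 1 atm) at ωB97M-V/def2-TZVP on geometries from B3LYP-D3(BJ)/def2-SVP in the gas phase, and a barrier is counted from the separated molecules. Between the two ends of the step stands a reaction energy in free energy (harmonic, 1 atm) between the separate, relaxed molecules of the two sides at ωB97M-V/def2-TZVP//B3LYP-D3(BJ)/def2-SVP in the gas phase that comes to -75.4 kcal/mol.

Now the frontier orbitals of the two partners. The gap from the HOMO of partner B to the LUMO of partner A at B3LYP-D3(BJ)/def2-SVP, 6.2 eV, is larger than the gap from the HOMO of partner A to the LUMO of partner B at B3LYP-D3(BJ)/def2-SVP, 4.3 eV.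

How is the electronic climb to the saddle point made up? The 9.2 kcal/mol of electronic energy to distort partner A, the 8.2 kcal/mol of electronic energy to distort partner B and the electronic interaction energy of -11.9 kcal/mol between them add up to the barrier of 5.5 kcal/mol in electronic energy above the separated molecules at B3LYP-D3(BJ)/def2-SVP in the gas phase. The computed climb in free energy is a barrier in free energy (harmonic, 1 atm) above the separated molecules at ωB97M-V/def2-TZVP//B3LYP-D3(BJ)/def2-SVP in the gas phase that comes to 21.7 kcal/mol. The blind forecast of 22.0 kcal/mol for the barrier in free energy (harmonic, 1 atm) above the separated molecules at ωB97M-V/def2-TZVP//B3LYP-D3(BJ)/def2-SVP in the gas phase came out 0.3 kcal/mol too high, which counts as a hit.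

The geometry of the saddle point comes next. The optimised structure has C6-C4 measuring 2.35 Å at the transition state. The forecast of 2.25 Å for C6-C4 came out 0.10 Å too short, which counts as a hit. For the other forming bond, the structure has C9-C1 measuring 2.60 Å. The forecast of 2.55 Å for C9-C1 came out 0.05 Å too short, which counts as a hit. The finished ring has C6-C4 measuring 1.48 Å at the product end of the path and C9-C1 measuring 1.51 Å.

How far have the bonds come at the saddle point? Here by bond order is meant the Wiberg bond order in the IAO basis, by charge the IAO charge, at B3LYP-D3(BJ)/def2-SVP. The computed structure carries a bond order of 0.23 for C6-C4 at the transition state and a bond order of 0.16 for C9-C1. Among the bonds already present, it carries a bond order of 2.50 for C4-C1 and a bond order of 1.49 for C9-N7. C6-C4 has covered 22% of the way to its product bond order, and C9-C1 has covered 16% of the way to its product bond order. On average the two forming bonds stand at 19% of their change in bond order, with a synchronicity of 0.85 at the transition state. The blind forecast that the transition state would be early holds: the saddle point is early.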